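The step as drawn, with labels on the reacting atoms: `C[c:9]1[n:3][n:5][cH:7][n:11][n:6]1.COC(=O)[C:8](CO)=[CH2:2]>>COC(=O)[C@@:8]1(CO)[C@:9]2(C)[N:3]=[N:5][C@@H:7]([N:11]=[N:6]2)[CH2:2]1`. The step drawn here, read from left to right, is a Diels-Alder reaction of an azine with an alkene. On the azine, C9 carries a methyl group and C7 a hydrogen, and these two carbons stand opposite each other in the ring. Each has two nitrogen neighbours: N3 and N6 at C9, N5 and N11 at C7. The alkene has two different ends. C8 carries a methyl ester and a hydroxymethyl group, and C2 is a plain methylene end with two hydrogens. On the product side stands one molecule, a bicycle. Two bonds are new. C9-C8 forms between the methyl-bearing ring carbon and the alkene carbon with the ester and the hydroxymethyl group, and neither of these two carbons carries a hydrogen in the product. C7-C2 forms between the ring carbon with the hydrogen and the methylene end. No bond is gone in the drawing; what changes among the old bonds is their order. C8-C2 drops to a single bond. C9-N3 drops to a single bond, as do C9-N6, N5-C7 and N11-C7. N3-N5 rises to a double bond, as does N6-N11. In the product, C9 and C7 are the bridgeheads, and three two-atom bridges run between them: N3 with N5, N6 with N11, and C8 with C2. Any two of these bridges, taken with the bridgeheads, close a six-membered ring. The geometries come from B3LYP-D3(BJ)/def2-SVP and stay the same at both levels; each reaction energy is taken between the separate, relaxed molecules of the two sides; electronic energies in the gas phase are used throughout. From B3LYP-D3(BJ)/def2-SVP to ωB97M-V/def2-TZVP this step's reaction energy goes from -19.9 kcal/mol to -21.6 kcal/mol; the shift is -1.7 kcal/mol. Over 586 counted steps of this class, the shift has its median at -3.8 kcal/mol; -5.1 kcal/mol to -2.7 kcal/mol holds eight of ten; among those counted, this step lies over that span. For a further step of this class, its reaction energy at B3LYP-D3(BJ)/def2-SVP less 3.8 kcal/mol stands for the one at ωB97M-V/def2-TZVP, usually to within 1.3 kcal/mol, as far as that span reaches from the median; that margin is on the change of level alone. This step by the rule: -19.9 kcal/mol less 3.8 kcal/mol comes to -23.7 kcal/mol, against -21.6 kcal/mol at ωB97M-V/def2-TZVP, 2.1 kcal/mol away, outside the margin.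

How often such an estimate holds was counted on some computed cases of the class; for further cases it may hold less often.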